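`C[C:5](=[CH:3][CH-:9][N+:2](c1ccc([N+](=O)[O-])cc1)=[CH2:4])[CH3:6]>>C[C:5](/[CH:3]=[CH:9]\[N:2](c1ccc([N+](=O)[O-])cc1)[CH3:4])=[CH2:6]`

`C[C:5](=[CH:3][CH-:9][N+:2](C1CC1)=[CH2:4])[CH3:6]>>C[C:5](/[CH:3]=[CH:9]\[N:2](C1CC1)[CH3:4])=[CH2:6]`

Each of the two reactions drawn here, read from left to right, is a [1,6] shift of hydrogen from a methyl group, cis to the dipole on the far carbon of the vinyl group, to the methylene end of a vinyl azomethine ylide, giving an N-methyl-1-aminodiene.

The 4-nitrophenyl member and the cyclopropyl member share one chain of atoms. C4 is a methylene carbon joined by a double bond to N2, which carries the formal positive charge. N2 is also bonded to C9, the carbon with the formal negative charge. C9 is bonded to C3, and C3 is joined by a double bond to C5. C5 carries two methyl groups, and C6 is the one that gives up its hydrogen, H6.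

In both reactions H6-C6 breaks and H6-C4 forms. Along the chain, C6-C5 rises to a double bond, C5-C3 drops to a single bond, C3-C9 rises to a double bond, and N2-C4 drops to a single bond.

The one change between the members is the group on N2. In the 4-nitrophenyl member it is a benzene ring bonded to N2 through one ring carbon, with a nitro group on the ring carbon opposite. In the cyclopropyl member it is a three-membered carbon ring, also bonded to N2 through one ring carbon. C4, the carbon that receives H6, is next to N2, while C9, C3 and C5 lie between N2 and C6.

Each product is an open-chain diene with N2 on its end carbon C9 and no formal charge on N2 or C9. N2 holds a methyl group made of C4 and the former H6, next to its 4-nitrophenyl or cyclopropyl group.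

The numbers compared are barriers at B3LYP-D3(BJ)/def2-SVP in the gas phase; the geometries come from B3LYP-D3(BJ)/def2-SVP for both kinds of energy, the harmonic frequencies from the same level; two barriers that lie 1.0 kcal/mol or less apart count as too close to call; both members' barriers are counted from the reactant at its lowest located minimum; the free energies are for 298.15 K, each molecule taken as an ideal gas at 1 atm.

In electronic energy, the 4-nitrophenyl member has a barrier of 3.6 kcal/mol and the cyclopropyl member one of 5.0 kcal/mol: the two lie 1.4 kcal/mol apart, and the 4-nitrophenyl member has the lower barrier.

In free energy one finds a barrier of 4.1 kcal/mol for the 4-nitrophenyl member and of 4.9 kcal/mol for the cyclopropyl member: 0.8 kcal/mol apart, and so too close to call.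

Going from electronic energy to free energy, the barrier of the 4-nitrophenyl member moves by +0.5 kcal/mol, that of the cyclopropyl member by -0.1 kcal/mol; with its sign, as the cyclopropyl member's barrier less the 4-nitrophenyl member's, the gap reads +1.4 kcal/mol and then +0.8 kcal/mol: a move of 0.6 kcal/mol.

With 41 pairs of 49 reactions of this class counted, the same change of the kind of energy moves a barrier by 0.5 kcal/mol in the median and a pair's gap by 0.4 kcal/mol, sizes without sign; eight of ten gaps move by 1.0 kcal/mol or less; where the gap is called in electronic energy, in 23 pairs, the order holds in free energy in 17, turns in none and is too close to call in 6; this pair is one of those counted.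

When a further pair of the class is taken up, the gap in electronic energy stands for the gap in free energy, give or take 1.0 kcal/mol in eight cases of ten; against a gap's 0.4 kcal/mol, a barrier's own median move is 0.5 kcal/mol: more, but not twice as much; these numbers leave aside how near the harmonic treatment comes to the truth.

Here the gap moves by 0.6 kcal/mol, which is within the allowance of 1.0 kcal/mol; and the order that is called in electronic energy cannot be called in free energy.

How often such an estimate holds was counted on some computed cases of the class; for further cases it may hold less often.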